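Which bonds have to be made and broken to get from one side of this reaction to the other, `C/[C:9](=[N:5]\c1cc(F)cc(F)c1)[O:6][c:1]1ccccc1>>C[C:9]([N:5](c1cc(F)cc(F)c1)[c:1]1ccccc1)=[O:6]`?

As drawn, from left to right, this step is a Chapman rearrangement.

One bond forms and one breaks: C1-N5 is the new bond, and C1-O6 is lost. Two other bonds change their order in the same step: O6-C9 rises to a double bond, and C9-N5 drops to a single bond.

Now take the reactant, an aryl imidate, and see what those atoms carry. C9 holds a methyl group, a double bond to N5 and a single bond to O6. O6 has two neighbours, C9 and C1. C1 is a carbon of a phenyl ring that carries no other substituent, and it has two ring neighbours besides O6. N5 also has two neighbours: C9 and a carbon of a second benzene ring. That second ring bears two fluorine atoms, both meta to N5, and hydrogen on each of its other free positions. Neither side of the reaction bears a formal charge.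

Read along the reacting atoms and you get a chain in the reactant: C1, O6, C9, N5, with C1 and N5 at its two ends. O6 and N5 are bonded to C9 on both sides of the arrow, so the two atoms that exchange C1 are neighbours of one carbon.

The product is a tertiary amide. N5 now bears three carbons: C1, C9 and the carbon of the fluorinated ring. O6 is a carbonyl oxygen, bonded to C9 alone, and C9 keeps its methyl group.

Both barriers count from the reactant at its lowest located minimum, at B3LYP-D3(BJ)/def2-SVP in the gas phase, with geometries and harmonic frequencies of that level; in this class one molecule passes through the saddle point. Vibrations keep half a quantum each even at absolute zero: the zero-point energy; its change on the way to the saddle point goes into the barrier. A correction of -1.7 kcal/mol leads from 42.5 kcal/mol in electronic energy to 40.8 kcal/mol with zero-point energy. 127 reactions counted for the class: a median correction of -1.7 kcal/mol, four in five between -1.9 kcal/mol and -1.4 kcal/mol. Taking 1.7 kcal/mol off the electronic barrier of each of these reactions gave the one with zero-point energy to within 0.3 kcal/mol in at least four cases in five: the margin to keep. Here: 42.5 kcal/mol less 1.7 kcal/mol leaves 40.8 kcal/mol, against 40.8 kcal/mol computed: 0.0 kcal/mol apart, inside the margin.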